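`O=[C:5]=[CH:9]F.FC(F)[CH:2]=[O:8]`

Two bonds have to be made, C9-C2 and C5-O8, and two double bonds, C9-C5 and C2-O8, have to become single bonds in `O=[C:5]=[CH:9]F.FC(F)[CH:2]=[O:8]>>O=[C:5]1[C@H:9](F)[C@H:2](C(F)F)[O:8]1`. As drawn, from left to right, this step is a [2+2] cycloaddition of a ketene with a carbonyl compound to a beta-lactone. The ketene is fluoroketene, `O=[C:5]=[CH:9]F`: a chain of three atoms, an unlabelled oxygen, C5 and C9, joined by two double bonds. C5 is the middle atom of that chain and bears no further substituent. C9 is the end carbon and bears one hydrogen and one fluorine. The carbonyl compound is difluoroacetaldehyde, `FC(F)[CH:2]=[O:8]`, an aldehyde. Its carbonyl carbon C2 bears one hydrogen and the difluoromethyl group, and its carbonyl oxygen O8 bears no other atom. The labels pair the two molecules carbon to carbon at one end and carbon to oxygen at the other: the fluorine-bearing carbon C9 of the ketene is joined to the aldehyde carbon C2, and the middle carbon C5 of the ketene is joined to the aldehyde oxygen O8. C9-C5 drops to a single bond. C2-O8 drops to a single bond. The unlabelled oxygen stays doubly bonded to C5. No atom leaves: every atom of both reactants stands in the product. New in `O=[C:5]1[C@H:9](F)[C@H:2](C(F)F)[O:8]1` is a four-membered ring of C5, C9, C2 and O8, in which C5 is the lactone carbonyl carbon, C9 bears its hydrogen and fluorine, and C2 bears its hydrogen and the difluoromethyl group. C9 and C2 are stereocentres as drawn, and neither reactant has one. Both barriers count from the separated molecules, at B3LYP-D3(BJ)/def2-SVP, with geometries and harmonic frequencies of that level, as ideal gases at 298.15 K and 1 atm each; in this class two molecules meet at the saddle point. The Gibbs free energy of activation is the electronic barrier plus the changes in zero-point energy and thermal enthalpy, plus the entropy term, which is minus the temperature times the change in entropy. A correction of +14.1 kcal/mol leads from 8.2 kcal/mol in electronic energy to 22.3 kcal/mol in free energy. By itself the entropy term is +13.3 kcal/mol: two molecules that moved freely are one unit at the saddle point, and that motion is now vibration. 380 reactions of the class are counted: their median correction is +14.2 kcal/mol, and four of five run from +13.6 kcal/mol to +15.1 kcal/mol; here it lies inside that range. What to try on a further reaction of the class: add 14.2 kcal/mol, allow a margin of 0.9 kcal/mol; at least four cases in five stayed inside that. Here: 22.4 kcal/mol by the sum, 22.3 kcal/mol by the calculation: 0.1 kcal/mol apart, inside the margin.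

How often such an estimate holds was counted on some computed cases of the class; for further cases it may hold less often.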